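Reading off the drawing: `c1c(c(c(cc1)-c1nc(N(C[CH:5]=[CH2:4])C(=O)c2ccc(Nc3ccncn3)cc2)[c:6]o1)F)C(F)(F)F>>c1cc(ccc1Nc1ccncn1)C(=O)N1C[C@H:5]([c:6]2c1nc(-c1cccc(C(F)(F)F)c1F)o2)[CH2:4]`. C6 bears the radical on the oxazole ring. It is bonded to the ring oxygen and to the ring carbon that carries the amide nitrogen. That nitrogen also bears the allyl group, with C5 as its inner alkene carbon and C4 as its terminal methylene. One bond forms, C5-C6, and C4-C5 drops to a single bond. In the product, C4 is a radical methylene outside the new ring.

The change drawn is a closure of a five-membered ring by an aryl radical onto an allyl group.

The forecaster reasoned that an unpaired electron in an orbital of high s character would make C6 very reactive. The ring oxygen next to C6 should add to that reactivity. The forecaster argued that the addition would release much energy, so the forming bond should stay long at the transition state. It reasoned that the outward splay of angles on a five-membered ring would work against this closure. The tether would have to reach further for C5. The forecaster concluded that this geometry should raise the barrier somewhat. It expected the tight tether to pull C5-C6 slightly shorter than in an open addition.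

On to the geometry. The optimised structures give C4-C5 at 1.32 Å at the reactant end and C4-C5 at 1.48 Å at the end of the path. The forming bond comes in with a C5-C6 separation of 2.22 Å in the transition structure, alongside C4-C5 at 1.36 Å in the transition structure. The guess of 2.25 Å for C5-C6 ended up 0.03 Å too long. The new ring shows C5-C6 at 1.50 Å at the path's product end.

Now the energies. The measure is gas-phase electronic energy, from the path's first minimum. Behind both energies and geometries stands the neural network potential OrbMol v2. The calculation returns a barrier of 4.5 kcal/mol. The step also carries a reaction energy of -27.5 kcal/mol, from start to end of the path. The blind guess of 9.0 kcal/mol for the barrier came out 4.5 kcal/mol too high. The barrier is that of a single starting conformer. The potential imitates ωB97M-V in def2-TZVPD.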